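`N#Cc1ccc([N:1]=[N+:3]=[N-:6])cc1.c1coc([C:5]#[CH:8])c1`

The question is how the barrier of this azide-alkyne cycloaddition responds when the group on N1 changes from 4-cyanophenyl to methylsulfonyl.

The 4-cyanophenyl member is `N#Cc1ccc([N:1]=[N+:3]=[N-:6])cc1.c1coc([C:5]#[CH:8])c1>>N#Cc1ccc(-[n:1]2[n:3][n:6][cH:8][c:5]2-c2ccco2)cc1`, and the methylsulfonyl member is `CS(=O)(=O)[N:1]=[N+:3]=[N-:6].c1coc([C:5]#[CH:8])c1>>CS(=O)(=O)[n:1]1[n:3][n:6][cH:8][c:5]1-c1ccco1`. The varied group stands directly on N1, an atom that gains a bond: through a ring carbon in the 4-cyanophenyl member, through sulfur in the methylsulfonyl member. The furan ring sits on C5, and C8 is the terminal alkyne carbon. N6 is the terminal nitrogen of the azide. Each member forms two new bonds, N1-C5 and N6-C8.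

The forecaster reasoned that electron flow from the alkyne into the azide would control the formation of N6-C8. It expected a strong acceptor on the azide to help this path most. The forecaster judged the methylsulfonyl group to be a far stronger acceptor than the cyanophenyl ring. The forecaster thought that the aryl azide would also give up some conjugation between ring and N1 as the azide bends, and that the sulfonyl group would have little to lose. The forecaster concluded that the methylsulfonyl member would have the lower barrier, and it guessed a size for the gap.

Unless the sentence names something else, read every energy as electronic energy at ωB97M-V/def2-TZVP on geometries from B3LYP-D3(BJ)/def2-SVP in the gas phase and every barrier as measured from the separated molecules. The blind forecast that the methylsulfonyl member would have the lower barrier does not hold: the barrier in electronic energy above the separated molecules at ωB97M-V/def2-TZVP//B3LYP-D3(BJ)/def2-SVP in the gas phase for the 4-cyanophenyl member, 18.3 kcal/mol, is lower than that for the methylsulfonyl member, 19.5 kcal/mol. On the size of the gap, the blind forecast of 3.0 kcal/mol for the gap by which the methylsulfonyl member would lie below the other, both barriers taken in electronic energy above the separated molecules at ωB97M-V/def2-TZVP//B3LYP-D3(BJ)/def2-SVP in the gas phase, came out 4.2 kcal/mol too large. Stated from one member to the other, the barrier in electronic energy above the separated molecules at ωB97M-V/def2-TZVP//B3LYP-D3(BJ)/def2-SVP in the gas phase of the 4-cyanophenyl member lies 1.2 kcal/mol below that of the methylsulfonyl member.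

Now the transition states. The bond to ask about is N1-C5, on the atom that carries the varied group: N1-C5 at the transition state of the 4-cyanophenyl member, 2.36 Å, is longer than that bond at the transition state of the methylsulfonyl member, 2.32 Å. At the other end of the azide stands N6-C8. Within each member, N6-C8 at the transition state of the 4-cyanophenyl member, 2.03 Å, is shorter than N1-C5, 2.36 Å, and N6-C8 at the transition state of the methylsulfonyl member, 2.05 Å, is shorter than N1-C5, 2.32 Å.

For the progress of the bonds, by bond order is meant the Wiberg bond order in the IAO basis, at B3LYP-D3(BJ)/def2-SVP. The two members are about the same in the N6-C8 distance, the mean share of their change in bond order that the two forming bonds have made and the synchronicity, all at the transition state. As for the place on the path, the transition state is early in both members.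

The step ends at the cycloadduct, `N#Cc1ccc(-n2nncc2-c2ccco2)cc1` in one member and `CS(=O)(=O)n1nncc1-c1ccco1` in the other. For the energy of the whole step, the reaction energy in electronic energy between the separate, relaxed molecules of the two sides at ωB97M-V/def2-TZVP//B3LYP-D3(BJ)/def2-SVP in the gas phase for the methylsulfonyl member, -64.6 kcal/mol, is higher than that for the 4-cyanophenyl member, -70.0 kcal/mol.

The barriers can also be taken with the method that supplied the geometries. The barrier in electronic energy above the separated molecules at B3LYP-D3(BJ)/def2-SVP in the gas phase for the methylsulfonyl member, 11.9 kcal/mol, and that for the 4-cyanophenyl member, 11.7 kcal/mol, are about the same.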